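For the step `N#Cc1ccc([C:8]2=[C:6](C(F)(F)F)[CH2:3][S:9](=O)(=O)[CH2:4]2)cc1>>N#Cc1ccc([C:8]([C:6](C(F)(F)F)=[CH2:3])=[CH2:4])cc1.O=[S:9]=O`, how high is the barrier, and what does the transition state look like?

Before any calculation, a forecaster had the structures, the bonds that change, the level and the medium to look at, and no number of the calculation. The drawn reactant is a five-membered ring of S9, C3, C6, C8 and C4. S9 carries two oxygens and is bonded to the methylene carbons C3 and C4. C6 bears the trifluoromethyl group, C8 bears an aryl ring with a cyano group at its para position, and C6 and C8 are joined by the ring's double bond. Two bonds break, C3-S9 and C4-S9, and sulfur dioxide leaves as one fragment. C3-C6 and C8-C4 rise to double bonds, and C6-C8 drops to a single bond. The trifluoromethyl group and the aryl ring stay attached, on what become the two internal carbons of the diene. As drawn, from left to right, this step is a cheletropic loss of sulfur dioxide from a 3-sulfolene to a diene.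

The forecaster reasoned that both carbon-sulfur bonds would break in one concerted event, with a roughly equal lengthening of C3-S9 and C4-S9. It reasoned that the cyanophenyl group on C8 could conjugate with the developing C8-C4 double bond, which should lower the energy of the transition state. The forecaster expected that conjugation to leave C4-S9 slightly further along in breaking than C3-S9. The forecaster judged that the trifluoromethyl group on C6 would do little for the developing diene. The forecaster expected the aryl conjugation to pull the barrier down somewhat. The forecaster concluded that both bonds would be stretched with substantial but incomplete loss of bonding, and that the transition state would be central.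

Now the calculation. The path has a single stage, and its saddle point carries a single imaginary frequency of 302i cm-1. Within that motion, C3-S9 makes up 47% of the stretching of the two breaking bonds in the imaginary mode, and C4-S9 makes up 53% of the stretching of the two breaking bonds in the imaginary mode.

Take the carbon-sulfur pair. The optimised ring has C3-S9 measuring 1.84 Å at the reactant end of the path and C4-S9 measuring 1.83 Å. Next comes C3-S9 measuring 2.43 Å at the transition state. The forecast of 2.38 Å for C3-S9 is 0.05 Å shorter than the calculated value and counts as a hit. Its partner on the aryl side shows C4-S9 measuring 2.20 Å. The forecast of 2.46 Å for C4-S9 is 0.26 Å longer than the calculated value.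

How far has the bonding changed at that point? The bond orders are of Wiberg's kind, in the IAO basis and the charges are IAO charges, at B3LYP-D3(BJ)/def2-SVP. The two carbon-sulfur bonds appear as C3-S9 with a bond order of 0.29 at the transition state and C4-S9 with a bond order of 0.41. The carbon frame has C3-C6 with a bond order of 1.42, C8-C4 with a bond order of 1.33 and C6-C8 with a bond order of 1.39.

The charges are the next question. On sulfur the calculation has a charge of 1.93 e on S9 at the reactant end of the path and a charge of 1.53 e on S9 at the transition state. At the methylene carbon beside C6 stand a charge of -0.45 e on C3 at the reactant end of the path and a charge of -0.30 e on C3 at the transition state. The one beside C8 has a charge of -0.44 e on C4 at the reactant end of the path and a charge of -0.34 e on C4 at the transition state.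

Back to the two breaking bonds. C3-S9 has made 61% of its change in bond order, and C4-S9 has made 47% of its change in bond order. The blind forecast that C4-S9 would be slightly further along in breaking does not hold: C3-S9 is ahead. On average the two breaking bonds stand at 54% of their change in bond order. The blind forecast that the transition state would be central holds: the transition state is central.

Energy comes last. Unless something else is named, an energy here is an electronic energy with zero-point energy at ωB97M-V/def2-TZVP on geometries from B3LYP-D3(BJ)/def2-SVP in the gas phase, and a barrier is counted from the minimum at the reactant end of the path. For the whole step the calculation has a reaction energy of 8.6 kcal/mol in electronic energy with zero-point energy between the minima at the two ends of the path at ωB97M-V/def2-TZVP//B3LYP-D3(BJ)/def2-SVP in the gas phase. The climb comes out as a barrier of 31.6 kcal/mol in electronic energy with zero-point energy above the minimum at the reactant end of the path at ωB97M-V/def2-TZVP//B3LYP-D3(BJ)/def2-SVP in the gas phase. The blind forecast of 33.0 kcal/mol for the barrier in electronic energy with zero-point energy above the minimum at the reactant end of the path at ωB97M-V/def2-TZVP//B3LYP-D3(BJ)/def2-SVP in the gas phase lies 1.4 kcal/mol over the calculated value and counts as a hit.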